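The bonds to be made and broken are read from the labelled reaction `N#Cc1ccc(/[CH:8]=[O+:6]/[BH3-:7])cc1>>N#Cc1ccc([CH2:8][O:6][BH2:7])cc1`: H7-C8 forms and B7-H7 breaks. As drawn, from left to right, this step is a hydride shift from boron to carbon in the Lewis adduct of a borane and a carbonyl compound. The reactant `[BH3-:7]/[O+:6]=[CH:8]/c1ccc(C#N)cc1` is one neutral molecule that carries two formal charges. Its benzene ring bears two substituents, para to each other: a cyano group and the carbon C8. C8 bears one hydrogen and the ring, and a double bond joins it to O6. O6 carries the formal positive charge and is joined by a single bond to the boron atom B7. B7 carries the formal negative charge and bears three hydrogens, and H7 is the one that reacts. The reacting heavy atoms are thus a chain, C8, O6 and B7, with O6 in the middle and H7 on the boron end. As drawn, C8 and B7 share no bond. The path of H7 runs from B7 to C8, across the oxygen atom that links them. The other two hydrogens on B7, the hydrogen on C8 and the cyano group appear in no bond change. The product is `[BH2:7][O:6][CH2:8]c1ccc(C#N)cc1`. Its new bond is H7-C8, and C8-O6 drops to a single bond. C8 now bears two hydrogens, the ring and O6. B7 bears two hydrogens and O6, and O6 and B7 are both neutral as drawn.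
Gas phase, electronic energies, barriers from the reactant at its lowest located minimum; the geometries come from B3LYP-D3(BJ)/def2-SVP. This step's barrier is 15.4 kcal/mol at B3LYP-D3(BJ)/def2-SVP and 13.3 kcal/mol at ωB97M-V/def2-TZVP: it moves by -2.1 kcal/mol. Over 120 steps of the class, computed alike, that change has a median of -1.8 kcal/mol; its middle eight tenths run from -2.6 kcal/mol to -0.8 kcal/mol: this step lies inside that span. Add the class's median to a barrier at B3LYP-D3(BJ)/def2-SVP: in eight of ten or more of these steps the sum lay within 1.0 kcal/mol of the barrier at ωB97M-V/def2-TZVP; on a next step of the class allow for as much. For this step too the sum came within the allowance: 13.6 kcal/mol, 0.3 kcal/mol from its barrier at ωB97M-V/def2-TZVP; with nothing added the two barriers lie 2.1 kcal/mol apart; this step is itself among the 120 steps counted.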